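Which end of the small molecule ends up on which carbon of the double bond, and can the calculation separate the two ways of joining them?

Let us begin with what the two ways share. They start from the same pair of molecules, `[CH:3]#[N+:8][CH2-:2]` and `C/[CH:6]=[CH:5]\C1CCC1`. In the small molecule, C3 carries one hydrogen and is triply bonded to N8, and N8 is bonded to the methylene end C2. N8 bears the formal positive charge and C2 the formal negative one. In the other molecule, C5 and C6 are joined by a double bond, with a methyl group on C6 and a cyclobutyl ring on C5. Each way makes two new carbon-carbon bonds, and each product, as drawn, holds a five-membered ring. In both, C5-C6 drops to a single bond and C3-N8 drops to a double bond.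

The fork lies in the pairing of the ends. Path 2 is `[CH:3]#[N+:8][CH2-:2].C/[CH:6]=[CH:5]\C1CCC1>>C[C@H:6]1[CH2:2][N:8]=[CH:3][C@H:5]1C1CCC1`: here C3-C5 forms and C2-C6 forms. Path 1 is `[CH:3]#[N+:8][CH2-:2].C/[CH:6]=[CH:5]\C1CCC1>>C[C@H:6]1[CH:3]=[N:8][CH2:2][C@H:5]1C1CCC1`: here C3-C6 forms and C2-C5 forms. The cyclobutyl ring then stands on the carbon bonded to C3 in path 2, and on the carbon bonded to C2 in path 1.

Three things are open. How far have the new bonds come at each transition state? How high is each barrier? And what, if anything, tells the two transition states apart?

Take the transition states in turn. For what follows, charges are IAO charges and bond orders are Wiberg bond orders in the IAO basis, at B3LYP-D3(BJ)/def2-SVP. On path 2, has one new bond come further than its partner? At the transition state of path 2, C2-C6 and C3-C5 are about equally far along. And on path 1? C3-C6 and C2-C5 are about equally far along at the transition state of path 1. Where along the way from the starting molecules to the ring do these saddle points stand? In the calculation, the transition state is early in both paths.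

Now for the heights. Energies are given in electronic energy at ωB97M-V/def2-TZVP//B3LYP-D3(BJ)/def2-SVP in the gas phase and a barrier is counted from the separated molecules, unless something else is named. The two paths can stand side by side: the barrier in electronic energy above the separated molecules at ωB97M-V/def2-TZVP//B3LYP-D3(BJ)/def2-SVP in the gas phase on path 2, 8.9 kcal/mol, and that on path 1, 9.0 kcal/mol, are about the same. Does the gap between them single out one path? Put as one figure, the barrier in electronic energy above the separated molecules at ωB97M-V/def2-TZVP//B3LYP-D3(BJ)/def2-SVP in the gas phase of path 1 and that of path 2 lie 0.1 kcal/mol apart, which counts as about the same. For the choice of pairing, path 2 and path 1 lie too close to name a winner.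

What, then, can we compare at the saddle points themselves? The two paths are about the same in the mean share of their change in bond order that the two forming bonds have made, the charge on C3, the charge on C2 and the synchronicity, all at the transition state. The carbons of the double bond remain to be looked at. On path 2 the optimised structure has C5 with a charge of -0.14 e at the transition state of path 2 and C6 with a charge of -0.17 e. On path 1 it has C5 with a charge of -0.18 e at the transition state of path 1 and C6 with a charge of -0.13 e. Read each carbon against itself across the two paths.

What of the two ring products? The reaction energy in electronic energy between the separate, relaxed molecules of the two sides at ωB97M-V/def2-TZVP//B3LYP-D3(BJ)/def2-SVP in the gas phase on path 2, -75.2 kcal/mol, and that on path 1, -75.5 kcal/mol, are about the same. Finally, set this pair of barriers beside the first: the barrier in electronic energy above the separated molecules at B3LYP-D3(BJ)/def2-SVP in the gas phase on path 2, 6.3 kcal/mol, and that on path 1, 6.3 kcal/mol, are about the same.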